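The forecaster thought of a three-atom dipole on seeing `Clc1ccc(/[CH:1]=[S+:9]/[O-:3])cc1.C1CC1[C:7]#[CH:6]>>Clc1ccc([C@H:1]2[S:9][O:3][C:7](C3CC3)=[CH:6]2)cc1`. As drawn, from left to right, this step is a 1,3-dipolar cycloaddition of a sulfine (a thiocarbonyl oxide) to an alkyne. Partner A is `[O-:3]/[S+:9]=[CH:1]/c1ccc(Cl)cc1`, which bears C1, O3 and S9, and partner B is `[CH:6]#[C:7]C1CC1`, which bears C6 and C7. C1 carries the chlorophenyl ring and is double-bonded to S9, and S9 carries O3. C6 is the alkyne end with its hydrogen, and C7 carries the cyclopropyl ring. Two bonds form, C1-C6 and O3-C7, closing a ring of five atoms: C1, S9, O3, C7 and C6. C1-S9 drops to a single bond, and C6-C7 drops to a double bond.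

The forecaster reasoned that polarity would decide which end meets which. It reasoned that C1 would be the softer terminus of the dipole and that O3 would be the hard negative end. It thought the cyclopropyl group would donate into C7, and it judged C6 the better site for the carbon-carbon contact. The forecaster expected C1-C6 to be the tighter contact at the transition state, with O3-C7 still trailing. The forecaster argued that the negative oxygen would hold back until the carbon skeleton was organized. The forecaster reasoned that bending a linear triple bond would be costly. It judged that this alkyne and a sulfine would pair only moderately well. It expected the chloroaryl group to steady the dipole and to add to the cost of breaking its conjugation. From these costs it inferred a single figure for the barrier above the complex of the two partners. The forecaster pictured one bond partly made and the other still long, and it concluded that the transition state would be central.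

Now to the calculation. What follows is electronic energy at ωB97M-V/def2-TZVP on geometries from B3LYP-D3(BJ)/def2-SVP in the gas phase wherever nothing else is named, with each barrier counted from the complex of the two partners. Along the path the bonds change in one stage. The optimised saddle point has C1-C6 at 2.13 Å at the transition state. The forecast of 2.15 Å for C1-C6 came out 0.02 Å too long, which counts as a hit. The oxygen end of the new ring shows O3-C7 at 2.25 Å. The forecast of 2.40 Å for O3-C7 came out 0.15 Å too long, which counts as a hit. The finished ring has C1-C6 at 1.51 Å at the product end of the path and O3-C7 at 1.36 Å.

How high is the climb to that saddle point? On the geometries optimised at B3LYP-D3(BJ)/def2-SVP, the saddle point's and those of the minima on both sides, the barrier in electronic energy above the complex of the two partners in the gas phase comes to 17.5 kcal/mol at B3LYP-D3(BJ)/def2-SVP, 16.9 kcal/mol at B3LYP/6-31G(d), 16.4 kcal/mol at B3LYP-D3(BJ)/6-31G(d), 20.8 kcal/mol at M06-2X/6-311+G(d,p) and 23.8 kcal/mol at ωB97M-V/def2-TZVP. The blind forecast of 22.0 kcal/mol for the barrier in electronic energy above the complex of the two partners at ωB97M-V/def2-TZVP//B3LYP-D3(BJ)/def2-SVP in the gas phase came out 1.8 kcal/mol too low, which counts as a hit. The step as a whole carries a reaction energy in electronic energy between the minima at the two ends of the path at ωB97M-V/def2-TZVP//B3LYP-D3(BJ)/def2-SVP in the gas phase that comes to -48.3 kcal/mol.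

What does the medium do to the climb? Going from the gas phase to a conductor-like polarizable continuum model of toluene at B3LYP-D3(BJ)/def2-SVP, in electronic energy, raises the barrier, counted from the separated molecules, by 1.7 kcal/mol. For the polar solvent, going from the gas phase to a conductor-like polarizable continuum model of acetonitrile at B3LYP-D3(BJ)/def2-SVP, in electronic energy, raises the barrier, counted from the separated molecules, by 3.0 kcal/mol.

Next, what does it cost to bring each molecule into its saddle-point shape? The electronic distortion energy of partner B at B3LYP-D3(BJ)/def2-SVP in the gas phase, 9.2 kcal/mol, is smaller than that of partner A, 11.2 kcal/mol. Set against those two costs is an electronic interaction energy of -10.6 kcal/mol between the two distorted partners at the transition state at B3LYP-D3(BJ)/def2-SVP in the gas phase.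

The frontier orbitals come next. Partner A brings the HOMO of partner A at -6.3 eV at B3LYP-D3(BJ)/def2-SVP and the LUMO of partner A at -2.8 eV at B3LYP-D3(BJ)/def2-SVP. Partner B brings the HOMO of partner B at -6.8 eV at B3LYP-D3(BJ)/def2-SVP and the LUMO of partner B at 0.9 eV at B3LYP-D3(BJ)/def2-SVP. Across the two molecules, the gap from the HOMO of partner A to the LUMO of partner B at B3LYP-D3(BJ)/def2-SVP, 7.2 eV, is larger than the gap from the HOMO of partner B to the LUMO of partner A at B3LYP-D3(BJ)/def2-SVP, 4.1 eV.

Which way does charge travel on the way up? By bond order is meant the Wiberg bond order in the IAO basis, by charge the IAO charge, at B3LYP-D3(BJ)/def2-SVP. Partner B has given up 0.08 e of charge at the transition state, and partner A has taken up 0.08 e of charge at the transition state. Atom by atom, the alkyne carbon C7 carries a charge of -0.03 e on C7 at the reactant end of the path and then a charge of 0.06 e on C7 at the transition state.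

How far have the bonds come at the saddle point? The two new ones stand with C1-C6 with a bond order of 0.37 and O3-C7 with a bond order of 0.25. Among the bonds already present in the partners, the calculation has C1-S9 with a bond order of 1.26, C6-C7 with a bond order of 2.45 and O3-S9 with a bond order of 1.16. Bond by bond, C1-C6 has made 37% of its change in bond order, and O3-C7 has made 23% of its change in bond order. The two forming bonds have made 30% of their change in bond order on average. The blind forecast that the transition state would be central does not hold: the saddle point is early.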